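What stands at the reactant end of the path, where no bond has started to change? It is one neutral molecule, `c1coc([C@H:4]([CH:7]=[CH2:8])[O:1][C:3]#[N:6])n1`, and the path leads from it to `c1coc(/[CH:4]=[CH:7]\[CH2:8][N:6]=[C:3]=[O:1])n1`. As drawn, from left to right, this step is a [3,3]-sigmatropic rearrangement of an allylic cyanate or thiocyanate to an isocyanate or isothiocyanate.

What is bonded to what in the reactant? C4 is a stereocentre with four different substituents: one hydrogen, the oxygen O1, a vinyl group made of C7 and C8, and an oxazole ring of five atoms. That ring is joined to C4 through its carbon between the ring oxygen and the ring nitrogen. O1 links C4 to C3, and C3 carries a triple bond to N6, which makes a cyano group on oxygen. C7 bears one hydrogen, and C8 is a terminal methylene end with two hydrogens.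

Which bonds form and which break? One bond forms, N6-C8, and one breaks, O1-C4. The new bond joins the nitrogen of the cyano group to the methylene end of the vinyl group. O1 parts from C4 and stays on C3.

What becomes of the bonds between these two? C3-O1 rises to a double bond. N6-C3 drops to a double bond. C4-C7 rises to a double bond, and C7-C8 drops to a single bond.

What stands on the reacting atoms in the product? The oxazole ring stays on C4, which now carries one hydrogen and the double bond to C7, and the stereocentre at C4 is gone. As drawn, the oxazole ring and C8 are cis across that double bond. C8 is a methylene group between C7 and N6. N6, C3 and O1 make up the isocyanate group at the end of the chain, and C3 bears nitrogen and oxygen alone.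

What do the reacting atoms form between the two ends? At the saddle point, O1, C3, N6, C8, C7 and C4 form a ring of six atoms, closed by the forming N6-C8 and the breaking O1-C4. The oxazole ring stands outside this ring, attached at C4.

How far a bond has come means the share that it has made of its change in Wiberg bond order between the path's two ends; energies are electronic, at B3LYP-D3(BJ)/def2-SVP, in the gas phase, counted from the minimum at the reactant end of the path. The step has a barrier of 8.2 kcal/mol and a reaction energy of -40.0 kcal/mol. The saddle point has N6-C8 at 2.68 Å (bond order 0.11) and O1-C4 at 1.99 Å (bond order 0.36).

At the saddle point the two forming and breaking bonds have come 33% of their way on the mean; its class, 162 steps computed alike, has a median of 38%, with eight of ten from 34% to 41%: this step lies at the lower edge of that span, within a point of its end. Halved at the median of their reaction energies, -29.8 kcal/mol, these steps show a median of 36% at the saddle points of the more downhill half and of 40% in the other half: in this class the bonds have come less far at the saddle points of the more downhill steps; this step is of the more downhill half. Over 87 classes computed alike the classes' saddle points lie at a median of 27% in the most downhill third of the classes, by their median reaction energies (-107.9 kcal/mol to -31.5 kcal/mol), of 39% in the middle third and of 51% in the third at the uphill end (-9.5 kcal/mol to +39.7 kcal/mol); this step's class, at -29.8 kcal/mol, stands in the middle third; for related steps textbooks know this direction, the more downhill the earlier the saddle point, as the Hammond postulate. In this step's class the bonds have come within 4 points of the class's median in eight of ten or more of the steps: so much to allow for on a next step of the class; less far the more downhill that next step is. For steps of this kind the more reliable ωB97M-V/def2-TZVP puts the reaction energy about 6 kcal/mol higher than B3LYP-D3(BJ)/def2-SVP does, which would make it about -34 kcal/mol for this step. ωB97M-V/def2-TZVP also gives this step a barrier of 14.3 kcal/mol. At ωB97M-V/def2-TZVP the median reaction energy for this step's class would be about -24 kcal/mol in place of -29.8 kcal/mol.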